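Notes to self on the bonds, taken straight from the labelled reaction `[CH2:3]=[N+:6]=[N-:9].CC[C:2](C(=O)OC)=[CH2:4]>>CC[C@:2]1(C(=O)OC)[N:9]=[N:6][CH2:3][CH2:4]1`. C3-C4 forms and N9-C2 forms. C3 is the methylene end of `[CH2:3]=[N+:6]=[N-:9]`, and N9 is its terminal nitrogen, the one drawn with the negative formal charge; N6 between them carries the positive one. C4 is the methylene end of the alkene in `CC[C:2](C(=O)OC)=[CH2:4]`, and C2 is the alkene carbon that bears both the ethyl group and the methyl ester group. As drawn, C3-N6 drops to a single bond and C4-C2 drops to a single bond. In the product `CC[C@@:2]1(C(=O)OC)[CH2:4][CH2:3][N:6]=[N:9]1` both formal charges are gone, and C2 has become a stereocentre with four different neighbours.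

At the saddle point the reacting atoms C3, N6, N9, C2 and C4 form a ring of five atoms, and the ester carbonyl group is filed as s-cis to the reacting C4-C2 double bond. The saddle point and the minima on both sides were optimised at B3LYP-D3(BJ)/def2-SVP in the gas phase. Every other level below is a single point on those geometries.

Questions I want answered when I come back to this page. How high is the barrier at the level of the geometries? What does the dispersion term do to it? What does going to each of the other levels do to it? What does each level give for the reaction energy?

Convention for the energies: unless something else is named, an energy here is an electronic energy at B3LYP-D3(BJ)/def2-SVP in the gas phase, and a barrier is counted from the separated molecules.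

Shifts before absolute values. Starting with the dispersion term: at B3LYP-D3(BJ)/def2-SVP, in electronic energy, the D3(BJ) dispersion term lowers the barrier, counted from the separated molecules, by 6.6 kcal/mol. Next level in my order: set against B3LYP-D3(BJ)/def2-SVP, M06-2X/6-311+G(d,p)//B3LYP-D3(BJ)/def2-SVP raises the barrier, counted from the separated molecules, by 2.7 kcal/mol, both in electronic energy in the gas phase. Then the remaining one: set against B3LYP-D3(BJ)/def2-SVP, ωB97X-D/def2-TZVP//B3LYP-D3(BJ)/def2-SVP raises the barrier, counted from the separated molecules, by 5.4 kcal/mol, both in electronic energy in the gas phase.

Now the barriers themselves, in one line for copying: on the geometries optimised at B3LYP-D3(BJ)/def2-SVP, the saddle point's and those of the minima on both sides, the barrier in electronic energy above the separated molecules in the gas phase comes to 6.7 kcal/mol at B3LYP-D3(BJ)/def2-SVP, 13.3 kcal/mol at B3LYP/def2-SVP, 9.4 kcal/mol at M06-2X/6-311+G(d,p) and 12.1 kcal/mol at ωB97X-D/def2-TZVP.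

Reaction energies, kept apart from the barriers, same order of levels. For the geometries' own level the calculation finds a reaction energy in electronic energy between the separate, relaxed molecules of the two sides at B3LYP-D3(BJ)/def2-SVP in the gas phase that comes to -32.3 kcal/mol. With the dispersion term left out there is a reaction energy in electronic energy between the separate, relaxed molecules of the two sides at B3LYP/def2-SVP//B3LYP-D3(BJ)/def2-SVP in the gas phase that comes to -25.8 kcal/mol. The third entry is a reaction energy in electronic energy between the separate, relaxed molecules of the two sides at M06-2X/6-311+G(d,p)//B3LYP-D3(BJ)/def2-SVP in the gas phase that comes to -37.4 kcal/mol. The fourth entry is a reaction energy in electronic energy between the separate, relaxed molecules of the two sides at ωB97X-D/def2-TZVP//B3LYP-D3(BJ)/def2-SVP in the gas phase that comes to -35.3 kcal/mol.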